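The bonds to make and to change carry their atom labels in the scheme: `CCC[C:8](=[C:10]=[O:7])[C:9](C)=[O:1].FC(F)(F)[CH:2]=[O:6]>>CCC[C:8]1=[C:9](C)[O:1][C@@H:2](C(F)(F)F)[O:6][C:10]1=[O:7]`. As drawn, from left to right, this step is a [4+2] cycloaddition of an alpha-oxoketene with a carbonyl compound to a 1,3-dioxin-4-one. Two bonds form, O1-C2 and C10-O6, and each of them joins one molecule to the other. The ketene `CCC[C:8](=[C:10]=[O:7])[C:9](C)=[O:1]` supplies a chain of four atoms, O1, C9, C8 and C10. Its carbon C10 stands between O7 and C8, with a double bond to each. C8 carries a straight propyl chain and also C9, the carbonyl carbon of an acetyl group, which bears a methyl group and a double bond to O1. The other molecule, trifluoroacetaldehyde, `FC(F)(F)[CH:2]=[O:6]`, supplies two atoms, C2 and O6. Its carbonyl carbon C2 bears one hydrogen and the trifluoromethyl group, and it has a double bond to O6. O1 bonds to C2, and O6 bonds to C10. Four further bonds change as drawn. O1-C9 drops to a single bond, and so does C2-O6. C8-C10 drops to a single bond, and C9-C8 rises to a double bond. The product `CCC[C:8]1=[C:9](C)[O:1][C@@H:2](C(F)(F)F)[O:6][C:10]1=[O:7]` has a new six-membered ring of C8, C9, O1, C2, O6 and C10. In it C2 now bears the two ring oxygens O1 and O6 and is a stereocentre as drawn, while C10 now bears O6 beside its carbonyl oxygen O7. Electronic energies in the gas phase, barriers from the complex of the two partners; both levels on geometries from B3LYP-D3(BJ)/def2-SVP. From the separated molecules this step's barrier at B3LYP-D3(BJ)/def2-SVP reads 0.0 kcal/mol; they first bind to a complex 9.7 kcal/mol below them, and from that complex the barriers here are counted. The depth of the complex is no sharp number here: in a double-zeta basis close partners borrow each other's basis functions, and that lowers both the complex and the transition state by a few kcal/mol against the separated molecules. The barrier of this step: 9.7 kcal/mol at B3LYP-D3(BJ)/def2-SVP; 11.6 kcal/mol at ωB97M-V/def2-TZVP; the move, +1.9 kcal/mol. That move has a median of +3.2 kcal/mol in its class (248 steps computed alike) and runs from +2.1 kcal/mol to +3.8 kcal/mol in eight of ten: this step lies under the lower end of that span. For a next step of this class computed alike: add the class's median to the barrier at B3LYP-D3(BJ)/def2-SVP and allow for 1.1 kcal/mol: in eight of ten or more of these steps the sum lay that near the barrier at ωB97M-V/def2-TZVP. On this step itself 9.7 kcal/mol with the median added gives 12.9 kcal/mol, 1.3 kcal/mol from the 11.6 kcal/mol at ωB97M-V/def2-TZVP: outside that allowance; with nothing added the two barriers lie 1.9 kcal/mol apart; this step is one of the 248 steps counted.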